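The reactant `CC(=O)N(C)[CH2:9][C:2](=O)[CH:1]=[N+:7]=[N-:3]` carries the diazo group on C1. C1 is joined to the ketone carbon C2, and C2 bears the methylene carbon C9, which sits on the nitrogen of an acetyl amide. On the product side stand `CC(=O)N(C)[CH2:9][CH:1]=[C:2]=O` and `[N:7]#[N:3]`. Getting there, C9-C2 breaks, C9-C1 forms, C1-N7 breaks, C2-C1 rises to a double bond and N7-N3 rises to a triple bond, while N7 and N3 leave as dinitrogen.

As drawn, from left to right, this step is a Wolff rearrangement.

The forecaster pictured one concerted event, with C1-N7 stretched and C9 on its way across in the same saddle point. The forecaster reasoned that the conjugation of the diazo group with the carbonyl had to be given up there. Some of that cost should be repaid by developing ketene character and by C9 starting to bond to C1. The forecaster judged that the amide nitrogen would give only slight help, since its lone pair was tied up with its own carbonyl. For the whole step, the forecaster argued that losing dinitrogen would carry the products clearly below the reactant.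

What follows is electronic energy at ωB97M-V/def2-TZVP on geometries from B3LYP-D3(BJ)/def2-SVP in the gas phase wherever nothing else is named, with each barrier counted from the reactant at its lowest located minimum.

For the saddle point, the calculation finds a barrier of 37.9 kcal/mol in electronic energy above the reactant at its lowest located minimum at ωB97M-V/def2-TZVP//B3LYP-D3(BJ)/def2-SVP in the gas phase.

The blind forecast of 28.0 kcal/mol for the barrier in electronic energy above the reactant at its lowest located minimum at ωB97M-V/def2-TZVP//B3LYP-D3(BJ)/def2-SVP in the gas phase lies 9.9 kcal/mol under the calculated value.

The whole step comes to a -32.9 kcal/mol reaction energy in electronic energy between the separate, relaxed molecules of the two sides at ωB97M-V/def2-TZVP//B3LYP-D3(BJ)/def2-SVP in the gas phase.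

The blind forecast of -28.0 kcal/mol for the reaction energy in electronic energy between the separate, relaxed molecules of the two sides at ωB97M-V/def2-TZVP//B3LYP-D3(BJ)/def2-SVP in the gas phase lies 4.9 kcal/mol over the calculated value.

Back to the barrier, and to what kind of energy it is quoted in. With zero-point energy counted, we have a barrier of 34.4 kcal/mol in electronic energy with zero-point energy above the reactant at its lowest located minimum at ωB97M-V/def2-TZVP//B3LYP-D3(BJ)/def2-SVP in the gas phase.

The enthalpy of activation is the heat needed at constant pressure to bring a mole of reactant up to the saddle point.

Next comes a barrier of 34.8 kcal/mol in enthalpy above the reactant at its lowest located minimum at ωB97M-V/def2-TZVP//B3LYP-D3(BJ)/def2-SVP in the gas phase.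

The number a synthetic chemist tends to reach for is a barrier of 34.1 kcal/mol in free energy (harmonic, 1 atm) above the reactant at its lowest located minimum at ωB97M-V/def2-TZVP//B3LYP-D3(BJ)/def2-SVP in the gas phase.

Going from electronic energy to free energy (harmonic, 1 atm) at B3LYP-D3(BJ)/def2-SVP in the gas phase lowers the barrier, counted from the reactant at its lowest located minimum, by 3.7 kcal/mol.

A different treatment of the low modes gives a barrier of 34.0 kcal/mol in free energy (low modes after Grimme, 1 atm) above the reactant at its lowest located minimum at ωB97M-V/def2-TZVP//B3LYP-D3(BJ)/def2-SVP in the gas phase.

A change of standard state gives a barrier of 34.1 kcal/mol in free energy (harmonic, 1 M) above the reactant at its lowest located minimum at ωB97M-V/def2-TZVP//B3LYP-D3(BJ)/def2-SVP in the gas phase.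

With both changes in place, the figure is a barrier of 34.0 kcal/mol in free energy (low modes after Grimme, 1 M) above the reactant at its lowest located minimum at ωB97M-V/def2-TZVP//B3LYP-D3(BJ)/def2-SVP in the gas phase.

The last question is where the count starts, and the path through the saddle point offers a starting point of its own.

From there, the calculation has a barrier of 36.2 kcal/mol in electronic energy above the minimum at the reactant end of the path at ωB97M-V/def2-TZVP//B3LYP-D3(BJ)/def2-SVP in the gas phase.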